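The question: what barrier and what reaction energy does each level of theory give for the step `Fc1ccc([N:6]=[N+:8]=[N-:9])cc1.C/[CH:5]=[CH:7]\[N+](=O)[O-]>>C[C@H:5]1[N:6](c2ccc(F)cc2)[N:8]=[N:9][C@H:7]1[N+](=O)[O-]`, and how far does each barrier lie from the value at the level of the geometry?

Two bonds have to form, N6-C5 and N9-C7. The C5-C7 and N6-N8 double bonds drop to single bonds, and no atom leaves. C5 carries the methyl group, C7 carries the nitro group, and N6 carries the fluorophenyl ring. The product holds a five-membered ring of three nitrogen atoms and two carbon atoms. The step drawn here, read from left to right, is a 1,3-dipolar cycloaddition of an azide to an alkene.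

The saddle point and the minima on both sides were optimised at B3LYP-D3(BJ)/def2-SVP, and every other level is a single point on those geometries. How high is the barrier at each level? What reaction energy belongs to each? By how much does each barrier differ from the value at the geometry's own level?

What follows is electronic energy at B3LYP-D3(BJ)/def2-SVP in the gas phase, with each barrier counted from the separated molecules, wherever nothing else is named. For the geometry's own level, the calculation arrives at a barrier of 12.0 kcal/mol at B3LYP-D3(BJ)/def2-SVP in the gas phase, in electronic energy, above the separated molecules. The first single point returns a barrier of 10.4 kcal/mol at B3LYP-D3(BJ)/6-31G(d)//B3LYP-D3(BJ)/def2-SVP in the gas phase, in electronic energy, above the separated molecules. The second yields a barrier of 11.7 kcal/mol at PBE0-D3(BJ)/def2-SVP//B3LYP-D3(BJ)/def2-SVP in the gas phase, in electronic energy, above the separated molecules. The third brings a barrier of 14.6 kcal/mol at PBE0-D3(BJ)/def2-TZVP//B3LYP-D3(BJ)/def2-SVP in the gas phase, in electronic energy, above the separated molecules. The fourth comes out with a barrier of 15.8 kcal/mol at M06-2X/6-311+G(d,p)//B3LYP-D3(BJ)/def2-SVP in the gas phase, in electronic energy, above the separated molecules. The fifth ends the series with a barrier of 19.7 kcal/mol at M06-2X/def2-TZVP//B3LYP-D3(BJ)/def2-SVP in the gas phase, in electronic energy, above the separated molecules.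

Now the reaction energies, in the same order of levels. The step from the azide and the alkene to the ring has a -24.8 kcal/mol reaction energy at B3LYP-D3(BJ)/def2-SVP in the gas phase, in electronic energy, between the separate, relaxed molecules of the two sides. The first single point returns a -26.0 kcal/mol reaction energy at B3LYP-D3(BJ)/6-31G(d)//B3LYP-D3(BJ)/def2-SVP in the gas phase, in electronic energy, between the separate, relaxed molecules of the two sides. The second yields a -32.3 kcal/mol reaction energy at PBE0-D3(BJ)/def2-SVP//B3LYP-D3(BJ)/def2-SVP in the gas phase, in electronic energy, between the separate, relaxed molecules of the two sides. The third brings a -27.5 kcal/mol reaction energy at PBE0-D3(BJ)/def2-TZVP//B3LYP-D3(BJ)/def2-SVP in the gas phase, in electronic energy, between the separate, relaxed molecules of the two sides. The fourth comes out with a -28.7 kcal/mol reaction energy at M06-2X/6-311+G(d,p)//B3LYP-D3(BJ)/def2-SVP in the gas phase, in electronic energy, between the separate, relaxed molecules of the two sides. The fifth ends the series with a -24.8 kcal/mol reaction energy at M06-2X/def2-TZVP//B3LYP-D3(BJ)/def2-SVP in the gas phase, in electronic energy, between the separate, relaxed molecules of the two sides.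

That leaves the shifts of the barrier, level by level. Taking the first single point, with B3LYP-D3(BJ)/def2-SVP as the reference, B3LYP-D3(BJ)/6-31G(d)//B3LYP-D3(BJ)/def2-SVP gives a barrier, counted from the separated molecules, that is 1.6 kcal/mol lower, in electronic energy in the gas phase. For the second, with B3LYP-D3(BJ)/def2-SVP as the reference, PBE0-D3(BJ)/def2-SVP//B3LYP-D3(BJ)/def2-SVP moves the barrier, counted from the separated molecules, by no more than 0.3 kcal/mol, in electronic energy in the gas phase: the two values count as about the same. For the third, with B3LYP-D3(BJ)/def2-SVP as the reference, PBE0-D3(BJ)/def2-TZVP//B3LYP-D3(BJ)/def2-SVP gives a barrier, counted from the separated molecules, that is 2.6 kcal/mol higher, in electronic energy in the gas phase. As for the fourth, with B3LYP-D3(BJ)/def2-SVP as the reference, M06-2X/6-311+G(d,p)//B3LYP-D3(BJ)/def2-SVP gives a barrier, counted from the separated molecules, that is 3.8 kcal/mol higher, in electronic energy in the gas phase. Finally, for the fifth, with B3LYP-D3(BJ)/def2-SVP as the reference, M06-2X/def2-TZVP//B3LYP-D3(BJ)/def2-SVP gives a barrier, counted from the separated molecules, that is 7.7 kcal/mol higher, in electronic energy in the gas phase.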